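The azide `Clc1ccc([N:7]=[N+:2]=[N-:6])cc1` carries a chlorophenyl ring on N7, and N6 is a bare terminal nitrogen, with N2 between the two. The alkyne `c1cc([C:3]#[CH:1])co1` has a furanyl ring on C3, and C1 bears a hydrogen. Each molecule offers one substituted and one unsubstituted reacting end, and two pairings are open. The first pairing joins N7 to C1 and N6 to the ring-bearing C3: `Clc1ccc([N:7]=[N+:2]=[N-:6])cc1.c1cc([C:3]#[CH:1])co1>>Clc1ccc(-[n:7]2[n:2][n:6][c:3](-c3ccoc3)[cH:1]2)cc1`. This is the substituted carbon at terminal nitrogen path, and its product `Clc1ccc(-[n:7]2[cH:1][c:3](-c3ccoc3)[n:6][n:2]2)cc1` has the two rings on non-adjacent atoms of the new ring. The second pairing joins N7 to C3 and N6 to C1: `Clc1ccc([N:7]=[N+:2]=[N-:6])cc1.c1cc([C:3]#[CH:1])co1>>Clc1ccc(-[n:7]2[n:2][n:6][cH:1][c:3]2-c2ccoc2)cc1`. This is the substituted carbon at substituted nitrogen path, and its product `Clc1ccc(-[n:7]2[n:2][n:6][cH:1][c:3]2-c2ccoc2)cc1` has the two rings on the neighbouring atoms N7 and C3. Two bonds form on each path, and the same five atoms, N7, N2, N6, C1 and C3, make up the new five-membered ring.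

From the structures alone the forecaster reasoned that both paths would pass through the same kind of transition state. The forecaster judged that neither frontier orbital pairing would dominate, and that the two paths would start out nearly degenerate. The forecaster argued that the two rings would decide the matter. On the second path the chlorophenyl and furanyl rings would have to approach side by side across the forming N7-C3 bond, and one of them would have to twist. On the first path the furanyl ring would sit far from the chlorophenyl ring, and the forming N7-C1 bond would involve the bare terminal carbon. The forecaster expected that the substituted carbon at terminal nitrogen path would have the lower barrier.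

Unless something else is named, barriers are counted from the separated molecules and given in electronic energy, in the gas phase, at ωB97M-V/def2-TZVP//B3LYP-D3(BJ)/def2-SVP. On the two barriers, the blind forecast that the substituted carbon at terminal nitrogen path would have the lower barrier does not hold: the barrier in electronic energy above the separated molecules at ωB97M-V/def2-TZVP//B3LYP-D3(BJ)/def2-SVP in the gas phase on the substituted carbon at terminal nitrogen path, 19.9 kcal/mol, and that on the substituted carbon at substituted nitrogen path, 18.9 kcal/mol, are about the same.

Next come the saddle points, where the reacting atoms form a ring of five atoms on both paths. By bond order is meant the Wiberg bond order in the IAO basis, by charge the IAO charge, at B3LYP-D3(BJ)/def2-SVP. How far apart do the reacting ends stand on the first path? In the optimised structure, N7-C1 at the transition state of the substituted carbon at terminal nitrogen path, 2.19 Å, and N6-C3, 2.20 Å, are about the same. N6-C3 and N7-C1 are about equally far along at the transition state of the substituted carbon at terminal nitrogen path. Turning to the other pairing, the calculation finds that N7-C3 at the transition state of the substituted carbon at substituted nitrogen path, 2.33 Å, is longer than N6-C1, 2.06 Å. As for the position along the reaction coordinate, the transition state is early in both paths.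

Side by side, the barrier in electronic energy above the separated molecules at ωB97M-V/def2-TZVP//B3LYP-D3(BJ)/def2-SVP in the gas phase of the substituted carbon at substituted nitrogen path and that of the substituted carbon at terminal nitrogen path lie 1.0 kcal/mol apart, which counts as about the same. The substituted carbon at substituted nitrogen path and the substituted carbon at terminal nitrogen path lie too close to name a winner.

What charge does the terminal nitrogen carry at the two saddle points? For this atom, the charge on N6 at the transition state of the substituted carbon at terminal nitrogen path, -0.15 e, and that at the transition state of the substituted carbon at substituted nitrogen path, -0.13 e, are about the same. The alkyne carbons C1 and C3 of the first path show a charge of -0.19 e on C1 at the transition state of the substituted carbon at terminal nitrogen path and a charge of -0.04 e on C3. The same two atoms of the second pairing show a charge of -0.20 e on C1 at the transition state of the substituted carbon at substituted nitrogen path and a charge of -0.01 e on C3.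

The two products come next: the reaction energy in electronic energy between the separate, relaxed molecules of the two sides at ωB97M-V/def2-TZVP//B3LYP-D3(BJ)/def2-SVP in the gas phase on the substituted carbon at terminal nitrogen path, -71.8 kcal/mol, and that on the substituted carbon at substituted nitrogen path, -71.0 kcal/mol, are about the same. A last comparison returns to the two saddle points: the barrier in electronic energy above the separated molecules at B3LYP-D3(BJ)/def2-SVP in the gas phase on the substituted carbon at substituted nitrogen path, 12.5 kcal/mol, is lower than that on the substituted carbon at terminal nitrogen path, 14.1 kcal/mol.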